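`C[N+:8]([C-:9](c1ccccc1F)[CH:1]=[CH2:4])=[CH2:6]>>C[N:8]1[C:9](c2ccccc2F)=[CH:1][CH2:4][CH2:6]1`

`C[N+:8]([C-:9](c1ccc(F)cc1)[CH:1]=[CH2:4])=[CH2:6]>>C[N:8]1[C:9](c2ccc(F)cc2)=[CH:1][CH2:4][CH2:6]1`

The pair shown is made of two reactions of a single class: from left to right as drawn, a 1,5-electrocyclisation of a C-vinyl azomethine ylide each time.

One thing separates the 2-fluorophenyl member from the 4-fluorophenyl member: the place of the fluorine on the aryl ring. In the 2-fluorophenyl member, the fluorine stands on the ring carbon next to the one bonded to C9; in the 4-fluorophenyl member, it stands on the ring carbon opposite that one. On the left-hand side of each reaction is an open-chain ylide. N8 carries a positive charge, a methyl group, a double bond to the methylene carbon C6 and a single bond to C9. C9 carries a negative charge, the aryl ring and a vinyl group made up of C1 and C4. On the right-hand side is an uncharged five-membered ring of N8, C9, C1, C4 and C6. The right-hand side has one new bond, C6-C4, which closes that ring. C9-C1 rises to a double bond, while C1-C4 and N8-C6 each drop to a single bond. The fluorophenyl group stands on C9 on both sides, directly on an atom whose bonds change. The fluorine itself lies further off, out on the aryl ring.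

Lower means more negative or less positive, and a lower member is named only where the two differ by more than 1.0 kcal/mol; neither kind of energy has structures of its own: structures and harmonic frequencies are those of B3LYP-D3(BJ)/def2-SVP; only the kind of energy changes; level and medium stay B3LYP-D3(BJ)/def2-SVP and the gas phase; one definition serves both members: right-hand side less left-hand side, taken between the reactant and the product, each at its lowest located minimum; free energy is meant at 298.15 K, with each molecule as an ideal gas at 1 atm.

In electronic energy the reaction energy of the 2-fluorophenyl member is -36.6 kcal/mol and that of the 4-fluorophenyl member -38.8 kcal/mol; the 4-fluorophenyl member's reaction energy is the lower of the two, by 2.2 kcal/mol.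

The 2-fluorophenyl member's reaction energy in free energy amounts to -34.1 kcal/mol, the 4-fluorophenyl member's to -36.0 kcal/mol; the difference comes to 1.9 kcal/mol, and the lower value belongs to the 4-fluorophenyl member.

The difference, the 4-fluorophenyl member's reaction energy less the 2-fluorophenyl member's, is itself a reaction energy: that of a formal exchange, the 4-fluorophenyl member's reaction run forwards and the 2-fluorophenyl member's run backwards.

From electronic energy to free energy, +2.5 kcal/mol is the shift of the 2-fluorophenyl member's reaction energy and +2.8 kcal/mol that of the 4-fluorophenyl member's: the difference goes from -2.2 kcal/mol to -1.9 kcal/mol, a change of 0.3 kcal/mol.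

For 122 pairs from 78 reactions of the class, by size, reaction energies shift by 2.7 kcal/mol in the median and differences change by 0.3 kcal/mol; eight in ten differences change by no more than 0.9 kcal/mol; 107 pairs can be ranked in electronic energy, and in free energy the ranking is unchanged in 100, reversed in none and lost, as too close, in 7; that count includes this pair.

In the case of one more pair from this class, estimate the difference in free energy by the one in electronic energy; eight times out of ten the two lie within 0.9 kcal/mol; the ranking is kept in 100 of 107 ranked pairs; the 0.3 kcal/mol of a difference compares with 2.7 kcal/mol for a reaction energy on its own: at least double; the 0.9 kcal/mol reflects how the differences scatter, not how accurate the harmonic treatment is.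

The rule, applied to this pair, misses by 0.3 kcal/mol, within the 0.9 kcal/mol allowed; and the 4-fluorophenyl member keeps the lower reaction energy from electronic energy to free energy.

How often such an estimate holds was counted on some computed cases of the class; for further cases it may hold less often.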